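Start with the drawing, and look at what sits around the sulfur: `C[C:3]1(C)[CH:4]=[CH:8][CH:5]=[C:1](C2OCCO2)[S:2]1>>C[C:3](C)=[CH:4]/[CH:8]=[CH:5]\[C:1](C1OCCO1)=[S:2]`. The reactant has a six-membered ring with one sulfur atom. S2 has two ring neighbours, C1 and C3. C3 is the saturated ring carbon and bears two methyl groups. C1 is drawn with a double bond to C5 and carries a ring substituent. That substituent is a five-membered ring with two oxygen atoms, joined through the carbon that stands between them.

Now compare the two sides. Which bond is gone on the right? S2-C3 breaks. What happens to the rest of the chain? S2-C1 rises to a double bond. C3-C4 rises to a double bond. C8-C5 rises to a double bond. C4-C8 drops to a single bond. C5-C1 drops to a single bond.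

The step drawn here, read from left to right, is a six-electron ring opening of a 2H-thiopyran, in which the bond from sulfur to the saturated ring carbon breaks, to an open-chain thiocarbonyl compound with a cis middle double bond.

So you have one saddle point to think about, and some questions to put to it. How high is the barrier? From where do you count it? What becomes of the number on the same geometries at other levels of theory? And what happens in a continuum solvent?

One convention comes first: the level here is ωB97M-V/def2-TZVP//B3LYP-D3(BJ)/def2-SVP in the gas phase and the kind of energy electronic energy, save where another is named; a barrier is measured from the reactant at its lowest located minimum. The ring opening faces a barrier of 33.3 kcal/mol at ωB97M-V/def2-TZVP//B3LYP-D3(BJ)/def2-SVP in the gas phase, in electronic energy, above the reactant at its lowest located minimum.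

Where else can you start the count? The path has a minimum of its own on the reactant side. Starting there, you get a barrier of 33.0 kcal/mol at ωB97M-V/def2-TZVP//B3LYP-D3(BJ)/def2-SVP in the gas phase, in electronic energy, above the minimum at the reactant end of the path.

Next, keep the geometries and change the level. What does each one give? The barrier in electronic energy above the reactant at its lowest located minimum in the gas phase, always with the saddle point and the minima on both sides as optimised at B3LYP-D3(BJ)/def2-SVP, comes to 25.0 kcal/mol at B3LYP-D3(BJ)/def2-SVP, 25.0 kcal/mol at B3LYP-D3(BJ)/6-31G(d), 25.2 kcal/mol at B3LYP-D3(BJ)/def2-TZVP, 31.0 kcal/mol at M06-2X/6-311+G(d,p) and 33.3 kcal/mol at ωB97M-V/def2-TZVP.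

Now take the shifts, one at a time. Set against B3LYP-D3(BJ)/def2-SVP, B3LYP-D3(BJ)/6-31G(d)//B3LYP-D3(BJ)/def2-SVP moves the barrier, counted from the reactant at its lowest located minimum, by 0.0 kcal/mol, which counts as about the same, both in electronic energy in the gas phase. What about the next one? Set against B3LYP-D3(BJ)/def2-SVP, B3LYP-D3(BJ)/def2-TZVP//B3LYP-D3(BJ)/def2-SVP moves the barrier, counted from the reactant at its lowest located minimum, by 0.2 kcal/mol, which counts as about the same, both in electronic energy in the gas phase. And the third? Set against B3LYP-D3(BJ)/def2-SVP, M06-2X/6-311+G(d,p)//B3LYP-D3(BJ)/def2-SVP raises the barrier, counted from the reactant at its lowest located minimum, by 6.0 kcal/mol, both in electronic energy in the gas phase.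

What does a continuum solvent do? The barrier, counted from the reactant at its lowest located minimum, moves by 0.7 kcal/mol, which counts as about the same, on the way from the gas phase into a conductor-like polarizable continuum model of acetonitrile, at B3LYP-D3(BJ)/def2-SVP, in electronic energy. With the second model of that solvent, the barrier, counted from the reactant at its lowest located minimum, moves by 0.5 kcal/mol, which counts as about the same, on the way from the gas phase into the SMD (solvation model based on density) continuum model of acetonitrile, at B3LYP-D3(BJ)/def2-SVP, in electronic energy. Turn to the other solvent, and the barrier, counted from the reactant at its lowest located minimum, moves by 0.3 kcal/mol, which counts as about the same, on the way from the gas phase into a conductor-like polarizable continuum model of toluene, at B3LYP-D3(BJ)/def2-SVP, in electronic energy. With its second model, the barrier, counted from the reactant at its lowest located minimum, moves by 0.2 kcal/mol, which counts as about the same, on the way from the gas phase into the SMD (solvation model based on density) continuum model of toluene, at B3LYP-D3(BJ)/def2-SVP, in electronic energy.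

Where does the step lead, then? It ends at the open-chain thiocarbonyl compound. The ring opening carries an 18.4 kcal/mol reaction energy at B3LYP-D3(BJ)/def2-SVP in the gas phase, in electronic energy, between the minima at the two ends of the path. The ring opening shows a 24.9 kcal/mol reaction energy at ωB97M-V/def2-TZVP//B3LYP-D3(BJ)/def2-SVP in the gas phase, in electronic energy, between the minima at the two ends of the path.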